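`Clc1ccccc1[C:4]([CH:6]=[C:10]=[O:5])=[O:7].C[C:3]#[CH:8]>>C[c:3]1[o:7][c:4](-c2ccccc2Cl)[cH:6][c:10](=[O:5])[cH:8]1`

`Clc1ccccc1[C:4]([CH:6]=[C:10]=[O:5])=[O:7].CO[C:3]#[CH:8]>>CO[c:3]1[o:7][c:4](-c2ccccc2Cl)[cH:6][c:10](=[O:5])[cH:8]1`

Each of the two reactions drawn here, read from left to right, is a [4+2] cycloaddition of an alpha-oxoketene with an alkyne to a 4H-pyran-4-one.

Both reactions start from one alpha-oxoketene, `Clc1ccccc1[C:4]([CH:6]=[C:10]=[O:5])=[O:7]`. Its four-atom unit runs O7, C4, C6, C10: O7 is double-bonded to C4, C4 is singly bonded to C6, and C6, which bears one hydrogen, is double-bonded to C10. C10 also carries a double bond to O5, and C4 carries an ortho-chlorophenyl group. The second partner in both is a terminal alkyne with the triple bond C3-C8, in which C8 bears hydrogen and C3 bears a substituent. The bond changes as drawn are also common to both: O7-C3 forms, C10-C8 forms, and no bond breaks. O7-C4 drops to a single bond, C6-C10 drops to a single bond, C4-C6 rises to a double bond, and C3-C8 drops to a double bond. The one change lies in the alkyne, at C3. In the methyl member the alkyne is propyne, `[CH:8]#[C:3]C`, with a methyl group on C3; in the methoxy member it is methoxyacetylene, `[CH:8]#[C:3]OC`, with a methoxy group bound to C3 through its oxygen. The varied group therefore stands directly on a reacting atom, the one at which O7-C3 forms. Each product holds a six-membered ring with one ring oxygen. The ring runs O7, C4, C6, C10, C8, C3 and closes back to O7, with O5 as the carbonyl oxygen on C10 and the ortho-chlorophenyl group on C4. The methyl member gives `C[c:3]1[cH:8][c:10](=[O:5])[cH:6][c:4](-c2ccccc2Cl)[o:7]1` and the methoxy member gives `CO[c:3]1[cH:8][c:10](=[O:5])[cH:6][c:4](-c2ccccc2Cl)[o:7]1`, each with its group on C3, next to O7.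

Electronic energy and the gas phase hold for every barrier here; one set of geometries, from B3LYP-D3(BJ)/def2-SVP, serves both levels; the two barriers have one kind of zero: the separated molecules; gaps of 1.0 kcal/mol or less are left uncalled.

The methyl member comes to a barrier of 12.3 kcal/mol at B3LYP-D3(BJ)/def2-SVP, the methoxy member to one of 2.8 kcal/mol; the methoxy member's is the lower by 9.5 kcal/mol.

At ωB97M-V/def2-TZVP the barrier is 19.8 kcal/mol for the methyl member and 9.6 kcal/mol for the methoxy member; between the two lies a gap of 10.2 kcal/mol, the methoxy member being the lower.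

Between B3LYP-D3(BJ)/def2-SVP and ωB97M-V/def2-TZVP the two barriers move by +7.5 kcal/mol (the methyl member) and +6.8 kcal/mol (the methoxy member); the methoxy member's barrier less the methyl member's makes a gap of -9.5 kcal/mol before the change and of -10.2 kcal/mol after, a move of 0.7 kcal/mol.

Over 299 counted pairs, made of 216 reactions of this class, the median size of a barrier's move is 7.6 kcal/mol, that of a gap's move 0.5 kcal/mol; 0.9 kcal/mol or less holds for eight of ten gaps; among the 196 pairs with a called gap at B3LYP-D3(BJ)/def2-SVP the order is the same at ωB97M-V/def2-TZVP for 168, the other way round for none and too close to call for 28; the count holds this pair too.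

If a further pair of this class is in question, take the gap at B3LYP-D3(BJ)/def2-SVP as the estimate of the gap at ωB97M-V/def2-TZVP, usually to within 0.9 kcal/mol; the barriers themselves move at least twice as far: 7.6 kcal/mol in the median against 0.5 kcal/mol; these numbers leave aside how near either level comes to the truth.

The gap of this pair moves by 0.7 kcal/mol, which lies within the 0.9 kcal/mol of eight in ten; and the order stands: the lower barrier is the methoxy member's at B3LYP-D3(BJ)/def2-SVP and at ωB97M-V/def2-TZVP.

How often such an estimate holds was counted on some computed cases of the class; for further cases it may hold less often.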